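I start with the drawn structures: `OC1=[C:1](c2ccc(cc2)O)[C@@H:9](c2cc(O)c(O)cc2)OC1=O.O=C1[N:4]([O:3])C(=O)c2ccccc12>>Oc1ccc([C:1]2=C(C(O[C:9]2c2cc(c(cc2)O)O)=O)O)cc1.[OH:3][N:4]1C(=O)c2c(cccc2)C1=O`. On the left stands the substrate, a five-membered lactone ring. C9 sits next to the ring oxygen. It bears H9 and an aryl ring with two hydroxyl groups. C1 carries a second aryl ring, with one hydroxyl group, and is double-bonded to the ring carbon that bears a hydroxyl group. The partner is the phthalimide oxyl, with its radical on O3, and O3 is bonded to N4. On the right, the former H9 sits on O3 and C9 is the radical centre. So C9-H9 breaks and H9-O3 forms. I commit to that reading. The reaction is a hydrogen atom transfer to the phthalimide N-oxyl radical.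

The forecaster was shown the structures, the bonds that change, the method and the questions, and no number. The forecaster reasoned that C9 would be unusually activated. It expected the radical on C9 to be benzylic. It thought the ring oxygen would donate a lone pair into that centre. It expected the C1 double bond and the second aryl ring to spread the radical further, but it was mistaken about that ring, which sits on the middle carbon of the allyl unit and cannot share the radical. The forecaster concluded that the carbon-hydrogen bond should be weak. The forecaster judged the new oxygen-hydrogen bond to be fairly strong, so it expected a clearly exothermic step. The forecaster reasoned that the electrophilic oxyl would suit this electron-rich donor. It argued that polar charge transfer should ease the barrier. It argued that full delocalisation would require a flattening at C9. It reasoned that this flattening would be incomplete at the saddle point. The forecaster thought the partners would begin held together by attractive contacts. It reasoned that some of these would have to be given up to bring O3 to C9. The forecaster concluded that these factors would partly offset the activation at C9. It guessed a single value for the barrier from that balance. The forecaster reasoned that a step releasing energy would have an early transition state. It expected C9-H9 to be stretched there, with H9-O3 longer than C9-H9.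

Now I need energies, and values are gas-phase electronic energy, measured from the partners' complex. The source of coordinates and energies is a neural network potential, OrbMol v2. The potential was trained to match ωB97M-V/def2-TZVPD. Each electronic energy includes a correction from a small network trained on similar steps at the potential's target DFT level.

The calculation puts this step at a 21.5 kcal/mol barrier. The blind forecast of 8.0 kcal/mol for the barrier ended up 13.5 kcal/mol too low. Next comes an energy change of -8.4 kcal/mol, between the path's two minima, where the products remain together as one complex. The barrier is counted from a single arrangement and conformer of the partners, and a lower one may exist.

Now the geometry, one bond at a time. C9-C1 joins the radical centre to the ring carbon with the second aryl ring. Here I find C9-C1 of length 1.51 Å at the start of the path, C9-C1 measuring 1.47 Å in the transition structure and C9-C1 measuring 1.40 Å at the product end. N4-O3 belongs to the oxyl. For it I find N4-O3 measuring 1.25 Å at the reactant end of the path, N4-O3 measuring 1.32 Å in the transition state and N4-O3 measuring 1.36 Å at the end of the path.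

C9-H9 comes now. The optimised structures show C9-H9 at 1.09 Å at the path's start and C9-H9 measuring 1.30 Å at the transition state. The forecast of 1.26 Å for C9-H9 ended up 0.04 Å too short.

Last, the receiving side. The computed structures have H9-O3 measuring 0.97 Å at the end of the path and H9-O3 measuring 1.24 Å in the transition state. The guess of 1.29 Å for H9-O3 turned out 0.05 Å too long. Electronic energies hold no zero-point energy, while a hydrogen moves in this step.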